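The question is how the two paths that expel carbon monoxide from `C[C@H:6]1[CH:8]=[C:7](C=O)[CH2:4][C:5]1=[O:1]` differ, and what goes with the difference between their barriers.

The ring has five members. C5 carries O1 as its carbonyl oxygen and is bonded to C6 and C4. C6 bears a methyl group and one hydrogen, and C4 is a methylene carbon with two hydrogens. C8 carries one hydrogen and is double-bonded to C7, and the aldehyde group sits on C7, which is bonded to C4. The two carbons that hold C5 in the ring therefore look different as drawn: one has the methyl group, the other has only hydrogens.

Both paths break the same two bonds, C6-C5 and C4-C5, and C5 leaves with O1 as `[C-]#[O+]`. C6-C8 rises to a double bond, C7-C4 rises to a double bond and C8-C7 drops to a single bond. The four remaining ring carbons thus form an open chain, with the methyl group on C6, the aldehyde group on C7 and a methylene end at C4.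

The fork lies in the geometry at the C6-C8 double bond. The Z-alkene path is drawn as `C[C@H:6]1[CH:8]=[C:7](C=O)[CH2:4][C:5]1=[O:1]>>C/[CH:6]=[CH:8]\[C:7](C=O)=[CH2:4].[C-:5]#[O+:1]` and ends in `[CH2:4]=[C:7](C=O)/[CH:8]=[CH:6]\C`, with the methyl group and C7 on the same side. The E-alkene path is drawn as `C[C@H:6]1[CH:8]=[C:7](C=O)[CH2:4][C:5]1=[O:1]>>C/[CH:6]=[CH:8]/[C:7](C=O)=[CH2:4].[C-:5]#[O+:1]` and ends in `C=C(C=O)/C=C/C`, with these two on opposite sides.

The forecaster mistakenly reasoned that C6 and C4 would turn in the same sense as the ring opens, whereas thermal loss of carbon monoxide from such a ring is disrotatory, with the two carbons turning in opposite senses. It expected that the methyl group on the Z-alkene path would swing inward and pass close to the inward hydrogen on C4, and that this contact would raise the transition state. On the E-alkene path only the hydrogen on C6 should take the inward position. The forecaster judged that the aldehyde group on C7 would neither help nor hinder the choice. The forecaster expected that the E-alkene path would have the lower barrier, and that the gap would be what one methyl group forced inward against a hydrogen should add.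

The level is ωB97M-V/def2-TZVP//B3LYP-D3(BJ)/def2-SVP in the gas phase and the energies are given in electronic energy, unless something else is named; a barrier is counted from the reactant at its lowest located minimum. The blind forecast that the E-alkene path would have the lower barrier holds: the barrier in electronic energy above the reactant at its lowest located minimum at ωB97M-V/def2-TZVP//B3LYP-D3(BJ)/def2-SVP in the gas phase on the Z-alkene path, 58.2 kcal/mol, is higher than that on the E-alkene path, 52.9 kcal/mol. As for the size of the gap, the blind forecast of 3.0 kcal/mol for the gap by which the E-alkene path would lie below the other, both barriers taken in electronic energy above the reactant at its lowest located minimum at ωB97M-V/def2-TZVP//B3LYP-D3(BJ)/def2-SVP in the gas phase, came out 2.3 kcal/mol too small.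

In the calculation, the barrier in electronic energy above the reactant at its lowest located minimum at ωB97M-V/def2-TZVP//B3LYP-D3(BJ)/def2-SVP in the gas phase of the Z-alkene path lies 5.3 kcal/mol above that of the E-alkene path. The E-alkene path is favoured over the Z-alkene path, of the paths computed. Beside these values stands a second pair: the barrier in electronic energy above the reactant at its lowest located minimum at B3LYP-D3(BJ)/def2-SVP in the gas phase on the Z-alkene path, 54.9 kcal/mol, is higher than that on the E-alkene path, 49.6 kcal/mol. Next come the two product sides: the reaction energy in electronic energy between the separate, relaxed molecules of the two sides at ωB97M-V/def2-TZVP//B3LYP-D3(BJ)/def2-SVP in the gas phase on the E-alkene path, 24.5 kcal/mol, is lower than that on the Z-alkene path, 26.5 kcal/mol.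

Now the transition states. Bond orders are Wiberg bond orders in the IAO basis and charges are IAO charges, at B3LYP-D3(BJ)/def2-SVP. The transition state is central in both paths. For the two breaking bonds, the optimised structures have lengths of 2.18 Å for C6-C5 and 2.11 Å for C4-C5 at the Z-alkene transition state, and lengths of 2.36 Å for C6-C5 and 1.93 Å for C4-C5 at the E-alkene transition state. At the E-alkene transition state, C6-C5 is further along than C4-C5.

The pair can then be compared bond by bond. For the bond to the substituted carbon, C6-C5 at the E-alkene transition state, 2.36 Å, is longer than that bond at the Z-alkene transition state, 2.18 Å. For the bond to the methylene carbon, C4-C5 at the Z-alkene transition state, 2.11 Å, is longer than that bond at the E-alkene transition state, 1.93 Å. On the charges of the three carbons involved, the two paths are about the same in the charge on C6, the charge on C4 and the charge on C5, all at the transition state.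

And the C4-C5 distance at the transition state, set beside the barrier?

In this pair the lower barrier in electronic energy above the reactant at its lowest located minimum at ωB97M-V/def2-TZVP//B3LYP-D3(BJ)/def2-SVP in the gas phase goes with the shorter C4-C5 distance at the transition state.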